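How high is the barrier of the step `[CH2:8](CCC[N:4](CC[C@@](c1ncccc1)(C(=O)N)c1ccccc1)C(C)C)[Br:7]>>c1ccccc1[C@@](c1ccccn1)(CC[N+:4]1([CH2:8]CCC1)C(C)C)C(N)=O.[Br-:7]`, and how long are N4-C8 and C8-Br7 at its transition state?

The forecaster reasoned that the lone pair on N4 should attack C8 from the rear and expel bromide. As drawn, the step is a displacement of bromide by an amine of the same chain, which closes a ring. The reactant is neutral, and the drawn product holds a five-membered ring around a positively charged nitrogen, beside a bromide anion. N4-C8 forms and C8-Br7 breaks.

The forecaster judged that separating the charges of an ion pair should cost a good deal of energy. Bromide should be a good leaving group, and C8 should be easy to reach. The tether was thought to keep the nucleophile close. The forecaster expected a bent attack, since a five-membered closure should fall short of a straight line. The isopropyl group and the long chain on N4 should cost something as the nitrogen becomes four-coordinate. Close contact between the cationic centre and the departing bromide should give strong electrostatic stabilisation. The forecaster concluded that the barrier should reflect all of these pulls at once. The transition state should be fairly late, with the carbon-bromine bond strongly stretched and the new nitrogen-carbon bond substantially formed.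

Now the calculation. Both geometries and energies are those of OrbMol v2 (a neural network potential). Gas-phase electronic energy is meant, counted from the minimum at the start of the path, unless noted. The step comes with a -4.7 kcal/mol reaction energy between the path's two minima, where the products stay together as an ion pair. The climb comes out as a barrier of 21.7 kcal/mol. The blind guess of 22.0 kcal/mol for the barrier turned out 0.3 kcal/mol too high. One initial conformer lies behind the barrier.

Next, the two changing bonds. The Wiberg bond orders were computed with GFN2-xTB. The saddle point shows a bond order of 0.29 for N4-C8 in the transition structure and a bond order of 0.59 for C8-Br7. These bond orders put the transition state earlier than the fairly late one that was forecast.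

Then the lengths. The new bond in the product shows N4-C8 of length 1.53 Å at the product end. The optimised transition state has N4-C8 at 2.10 Å at the transition state. The guess of 2.07 Å for N4-C8 was 0.03 Å too short. For the bond that breaks, the reactant shows a C8-Br7 separation of 1.95 Å at the path's reactant end. The computed transition state has C8-Br7 measuring 2.44 Å at the saddle. The guess of 2.50 Å for C8-Br7 proved 0.06 Å too long. The potential aims to copy ωB97M-V in def2-TZVPD.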